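Two bonds have to be made in `C[C:9]([CH:4]=[CH2:8])=[CH2:5].c1ccc([CH:3]=[S:1])cc1>>C[C:9]1=[CH:4][CH2:8][S:1][C@H:3](c2ccccc2)[CH2:5]1`: C5-C3 and C8-S1. The step drawn here, read from left to right, is a hetero-Diels-Alder reaction of a diene with a thiocarbonyl compound. The diene `[CH2:8]=[CH:4][C:9](=[CH2:5])C` is a chain of four carbons, C5, C9, C4 and C8, with double bonds at C5-C9 and C4-C8. Its two ends, C5 and C8, are methylene carbons. Of the inner carbons, C9 carries a methyl group and C4 carries one hydrogen. In the thiocarbonyl compound `[S:1]=[CH:3]c1ccccc1`, C3 is double-bonded to S1 and carries a phenyl group and one hydrogen. No bond is cut outright: C5-C9, C4-C8 and C3-S1 each drop to a single bond, and C9-C4 rises to a double bond. The product `C[C:9]1=[CH:4][CH2:8][S:1][C@H:3](c2ccccc2)[CH2:5]1` has a new six-membered ring with one sulfur atom in it. S1 now bears two carbons, C3 and C8, and C3, drawn with a defined configuration, bears S1, C5, the phenyl group and its hydrogen. Geometries from B3LYP-D3(BJ)/def2-SVP; on them electronic energies in the gas phase, barriers from the separated molecules. This step's numbers are for its exo transition state. The barrier of this step: 9.7 kcal/mol at M06-2X/def2-TZVP; 10.4 kcal/mol at ωB97M-V/def2-TZVP; the move, +0.7 kcal/mol. Over 148 steps of the class, computed alike, that change has a median of +0.6 kcal/mol; its middle eight tenths run from -0.5 kcal/mol to +1.2 kcal/mol: this step lies inside that span. The class's median move, +0.6 kcal/mol, is smaller than the allowance, so it is the allowance that counts; the class's median added to the barrier at M06-2X/def2-TZVP estimates the barrier at ωB97M-V/def2-TZVP for a next step computed alike, 1.1 kcal/mol being the allowance: eight of ten or more of the steps counted came within the allowance. The bare distance between this step's two barriers is 0.7 kcal/mol; the class's median added gives a sum of 10.3 kcal/mol, 0.1 kcal/mol away: within the allowance. None of the 148 steps counted is this step.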